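Question: what does "the barrier" of the ring closure between `C=C/C=C/SCC` and `CN=O` mean, and from where is it counted?

Answer. In the diene `CCS/[CH:9]=[CH:6]/[CH:7]=[CH2:2]` the ethylthio group sits on C9, while the other terminus, C2, is a plain methylene end. In `C[N:3]=[O:4]` a methyl group sits on N3, and O4 carries nothing beyond its bond to N3. The product `CCS[C@H:9]1[CH:6]=[CH:7][CH2:2][O:4][N:3]1C` is a ring of six atoms. C9-N3 forms and C2-O4 forms. C6-C7 rises to a double bond; C9-C6 drops to a single bond, C7-C2 drops to a single bond and N3-O4 drops to a single bond. At the saddle point the reacting atoms form a ring of six atoms, in the exo shape.

How high is the climb, in which kind of energy, and from which zero? A convention has to be fixed at this point: the level is ωB97M-V/def2-TZVP//B3LYP-D3(BJ)/def2-SVP in the gas phase and the energies are given in electronic energy, unless something else is named; a barrier is counted from the separated molecules. The calculation gives a barrier in electronic energy above the separated molecules at ωB97M-V/def2-TZVP//B3LYP-D3(BJ)/def2-SVP in the gas phase that comes to 20.6 kcal/mol.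

Now the kind of energy, one correction at a time. With the vibrational ground state included, going from electronic energy to electronic energy with zero-point energy at B3LYP-D3(BJ)/def2-SVP in the gas phase raises the barrier, counted from the separated molecules, by 2.6 kcal/mol. The enthalpy of activation is the difference in heat content between the transition state and the chosen starting point, thermal terms included. For this step, going from electronic energy to enthalpy at B3LYP-D3(BJ)/def2-SVP in the gas phase raises the barrier, counted from the separated molecules, by 1.2 kcal/mol. What does the free energy do? As computed, going from electronic energy to free energy (harmonic, 1 atm) at B3LYP-D3(BJ)/def2-SVP in the gas phase raises the barrier, counted from the separated molecules, by 16.6 kcal/mol. With the low modes treated differently and the standard state changed, the same saddle point has a barrier in free energy (low modes after Grimme, 1 M) above the separated molecules at ωB97M-V/def2-TZVP//B3LYP-D3(BJ)/def2-SVP in the gas phase that comes to 35.2 kcal/mol.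

Now the starting point of the count. The two partners form a complex ahead of the saddle point, and this complex is a zero of its own. Counting from it, one finds a barrier in electronic energy above the complex of the two partners at ωB97M-V/def2-TZVP//B3LYP-D3(BJ)/def2-SVP in the gas phase that comes to 22.2 kcal/mol. How far apart do the two zeros lie at the level of the geometry? There, counted from the complex of the two partners the barrier in electronic energy at B3LYP-D3(BJ)/def2-SVP in the gas phase is 4.6 kcal/mol higher than counted from the separated molecules. One caution: in a basis of this size each partner borrows the other's basis functions once the two are close, which lowers the complex and the transition state by a few kcal/mol against the separated molecules (basis-set superposition).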